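`[F:1][C:6][F:9].CC(C)(Br)[C:2]#[CH:5]`

Let me see what is drawn. C6 carries two fluorines, F1 and F9, and nothing else. C5 is the terminal alkyne carbon and bears one hydrogen. C2 is the inner alkyne carbon. Next to C2 stands a carbon with a bromine and two methyl groups. I write the step down: `[F:1][C:6][F:9].CC(C)(Br)[C:2]#[CH:5]>>CC(C)(Br)[C:2]1=[CH:5][C@:6]1([F:1])[F:9]`.

The step drawn here, read from left to right, is an addition of a singlet carbene to an alkyne (a cyclopropene forms).

Two bonds form, C6-C5 and C6-C2. The product holds a three-membered ring with one double bond in it. The bromine and the two methyl groups stay on their carbon. The hydrogen stays on C5. That much I can commit to from the drawing.

Now I set out what a forecaster would expect from these structures alone. The forecaster reasoned that the empty orbital of C6 would accept electron density from the triple bond at the start. It thought the lone pair of C6 would engage the other alkyne carbon only afterwards. The forecaster reasoned that the tertiary bromide carbon on C2 would turn C6 toward the terminal carbon C5. It expected positive character on C2 to be eased by that neighbouring carbon. The forecaster concluded that C6-C5 would change before C6-C2. The forecaster argued that the fluorine lone pairs would temper the carbene, and that an alkyne would be a poorer partner than an alkene. It reasoned that both points would raise the barrier above the complex. It thought the ring with its double bond would push the transition state later. The forecaster pictured a central transition state with the ring still open. It expected a single stage since the second bond would form with no minimum in between.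

I turn to the calculation. What follows is electronic energy at B3LYP-D3(BJ)/def2-SVP in the gas phase wherever nothing else is named, with each barrier counted from the complex of the two partners. Charges are IAO charges and bond orders are Wiberg bond orders in the IAO basis.

I look at C6-C5 and C6-C2. At 2% of the stretch of the path in which the bonds change the electronic energy at B3LYP-D3(BJ)/def2-SVP in the gas phase is 4.3 kcal/mol above the complex of the two partners, with C6-C5 at 2.85 Å (bond order 0.07), C6-C2 at 2.57 Å (0.07).

Where does the transition state lie? The transition state comes at 43% of the stretch of the path in which the bonds change. The blind forecast that the transition state would be central does not hold: judged by how far the bond changes have come at the transition state, 37% on average (under 40% early, over 60% late), the transition state is early; the per cent of the stretch says where it lies on the way, which is another measure.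

How high is the climb? The calculation finds a 14.9 kcal/mol barrier in electronic energy above the complex of the two partners at ωB97M-V/def2-TZVP//B3LYP-D3(BJ)/def2-SVP in the gas phase. Beside it stands a 10.4 kcal/mol barrier in electronic energy above the complex of the two partners at B3LYP-D3(BJ)/def2-SVP in the gas phase. The blind forecast of 10.0 kcal/mol for the barrier in electronic energy above the complex of the two partners at B3LYP-D3(BJ)/def2-SVP in the gas phase was 0.4 kcal/mol too low, which counts as a hit.

Do C6-C5 and C6-C2 change in one go or one after the other? The blind forecast that C6-C5 would change before C6-C2 along the path has the numbers leaning against it: they put C6-C2 ahead, though not by enough on every measure for a firm call.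

As for the shape of the path, the forecast that the path would run in one stage holds: the path runs in one stage.

I return to C6-C5 and C6-C2 once more. At 51% of the stretch of the path in which the bonds change the electronic energy at B3LYP-D3(BJ)/def2-SVP in the gas phase is 9.4 kcal/mol above the complex of the two partners, with C6-C5 at 2.42 Å (bond order 0.48), C6-C2 at 1.81 Å (0.57). At 51% of that stretch the path is not yet at its end: the energy there lies 62.8 kcal/mol above the minimum at the product end of the path. Over the whole path there is a -53.4 kcal/mol reaction energy in electronic energy between the minima at the two ends of the path at B3LYP-D3(BJ)/def2-SVP in the gas phase.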